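What does this rearrangement do to its atoms, and what barrier does the step carry? As drawn, one carbon bears a methoxy group, an amino group, a methyl group and a propyl chain: `C[O:6][C@:2](C)(N)[CH2:9][CH2:8]C>>C[O:6][CH2:9][C@:2](C)(N)[CH2:8]C`. The bonds that change in this step: a carbon-carbon bond forms, a carbon-oxygen bond forms, a carbon-carbon bond breaks and a carbon-oxygen bond breaks; the members of its class, steps that start from one molecule, drawn from two public data sets and recomputed here, share this pattern. Membership goes by the changing bonds and by which of them share an atom, not by what else the molecule bears; the largest member has 10 non-hydrogen atoms.

In the reactant, C2 carries O6 of the methoxy group, the amino nitrogen, the methyl group and the methylene carbon C9. C9 is joined to a second methylene carbon, C8, and C8 bears the methyl group that ends the chain. O6 bears its own methyl group. C2 bears no hydrogen; C9 and C8 bear two each. The molecule is neutral and has no ring and no multiple bond. Of the four reacting atoms, three are carbon and one, O6, is oxygen. The step exchanges two partners: C2-O6 breaks and C9-O6 forms, which gives the oxygen C9 as its new carbon partner; C9-C8 breaks and C2-C8 forms, which gives C8 to C2. At the saddle point the reacting atoms C2, O6, C9 and C8 form a ring of four atoms. In the product, C2 bears an ethyl group in place of the methoxy group, and C9 is now the methylene carbon of a methoxymethyl group.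

The two barriers told here count from the minimum at the reactant end of the path; in this class one molecule passes through the saddle point; all at B3LYP-D3(BJ)/def2-SVP, geometries and harmonic frequencies too, as an ideal gas at 298.15 K and 1 atm. To the electronic barrier are added the changes in zero-point energy and thermal enthalpy and the entropy term, which is minus the temperature times the change in entropy. -6.4 kcal/mol: that is the correction of this step, whose barrier is 89.0 kcal/mol in electronic energy and 82.6 kcal/mol in free energy. Over 92 counted steps of the class: a median correction of -4.9 kcal/mol, -6.5 kcal/mol to -2.4 kcal/mol for four in five; this step's correction lies inside that range. An estimate for a further step of the class: its electronic barrier with 4.9 kcal/mol taken off, give or take 2.5 kcal/mol; at least four counted steps in five bear that out. Here: 84.1 kcal/mol with the median correction, 82.6 kcal/mol by the calculation: 1.5 kcal/mol apart, inside the margin.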